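Which bonds have to be made and broken in `C/[N:9]=[CH:2]/[O:5][C:8](C)=O>>C[N:9]([CH:2]=[O:5])[C:8](C)=O`? The step drawn here, read from left to right, is a Mumm rearrangement.

At which atoms does the bond making and breaking take place? N9-C8 forms and O5-C8 breaks, and C8 passes from O5 to N9.

What does the reactant carry at these atoms? It is an open chain. N9 bears a methyl group and a double bond to C2, C2 bears one hydrogen and O5, and O5 is joined to C8, the carbonyl carbon of an acetyl group.

What becomes of the link between C2 and its neighbours? C2-O5 rises to a double bond and C2-N9 drops to a single bond.

What is the product? It is an imide: N9 bears three carbons, those of the methyl, acetyl and formyl groups, with C2 as the formyl carbon.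

A solvent model enters by single points alone, on the geometries optimised in the gas phase; each barrier stands above the reactant at its lowest located minimum; all barriers rest on electronic energies from B3LYP-D3(BJ)/def2-SVP. The barrier of this step is 19.3 kcal/mol in a conductor-like polarizable continuum model of acetonitrile, 18.8 kcal/mol in the SMD (solvation model based on density) continuum model of acetonitrile; the shift with the change of model is -0.5 kcal/mol. Across the 155 steps counted in this class, the same change of model shifts the barrier by -0.5 kcal/mol in the median, and by -0.8 kcal/mol to -0.3 kcal/mol in eight of ten; this step belongs to those counted and lies within that span. Should a further step of the class come up, the class's rule gives that step's barrier in the SMD model of acetonitrile as the one in the conductor-like model of acetonitrile less 0.5 kcal/mol; the margin that goes with the estimate is 0.3 kcal/mol (so far does the span reach from its median); such a margin leaves each model's own error aside; with 0.3 kcal/mol of margin on 0.5 kcal/mol, eight cases of ten share the sign of the shift, while its size runs from -0.8 kcal/mol to -0.3 kcal/mol. For the step at hand, 19.3 kcal/mol less 0.5 kcal/mol gives 18.8 kcal/mol, the very value computed in the SMD model of acetonitrile, to the tenth; had nothing been taken off, 0.5 kcal/mol would lie between the two.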